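The bonds that have to be made and broken are read by their atom labels off the reaction as drawn, `C[CH:5]1[O:1][C:6](=O)[CH2:9]1>>C[CH:5]=[CH2:9].O=[C:6]=[O:1]`. The steps of one class all share one pattern of changing bonds between the same elements; in this step a carbon-carbon bond breaks, a carbon-oxygen bond breaks, a carbon-carbon single bond becomes a double bond and a carbon-oxygen single bond becomes a double bond; the members are steps that start from one molecule, taken from two public data sets and computed anew. The sorting looks at the changing bonds and at which of them share an atom, at nothing beyond in the molecule; the members hold up to 9 non-hydrogen atoms.

The reactant is a beta-lactone, a cyclic ester with a ring of four atoms, running from O1 to C6, on to C9 and C5, and back to O1. C6 is the carbonyl carbon: it bears an oxygen outside the ring by a double bond and is singly bonded to the ring oxygen O1 and to C9. C9 is a methylene carbon with two hydrogens, lying between C6 and C5. C5 bears one hydrogen and the methyl group, the only substituent on the ring, and is singly bonded to O1 and C9. Two ring bonds break, C9-C6 and C5-O1, and these two share no atom. At the saddle point the reacting atoms form a ring of four atoms. One molecule gives two: propene, in which C5-C9 has become a double bond between the methyl-bearing carbon and a methylene end, and carbon dioxide, in which C6 bears two double bonds to oxygen, one of them C6-O1.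

One level throughout, B3LYP-D3(BJ)/def2-SVP, gas phase, geometries and harmonic frequencies included; in this class one molecule passes through the saddle point; each barrier is taken from the minimum at the reactant end of the path. The zero-point energy is the vibrational energy left at absolute zero; the saddle point's share less the starting point's is added to the electronic barrier. This step's barrier is 37.1 kcal/mol in electronic energy and 34.3 kcal/mol with zero-point energy: a correction of -2.8 kcal/mol. Four in five of 90 counted steps of the class show a correction from -4.0 kcal/mol to -2.4 kcal/mol, median -3.1 kcal/mol; this step's correction lies inside that range. With only the electronic barrier of a further step in hand: take off 3.1 kcal/mol, keep 0.9 kcal/mol as margin; at least four of five counted steps lay inside. Checked on this step itself: 34.0 kcal/mol from the rule, 34.3 kcal/mol from the calculation, a distance of 0.3 kcal/mol, inside the margin.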